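`C/[CH:1]=[C:6](\C)N[CH:9]=[O:3]`

Four atoms make up the ring in which the bonds change at the saddle point: C1, C6, C9 and O3. In the reactant `C/[CH:1]=[C:6](\C)N[CH:9]=[O:3]` the alkene carbons C1 and C6 are joined by a double bond, and the formyl carbon C9 carries O3 by a double bond. A nitrogen atom links C6 to C9, and each alkene carbon bears a methyl group. In the product `C[CH:1]1[O:3][CH:9]2N[C:6]21C` there are two new bonds. C6-C9 forms, closing a ring of three atoms with the nitrogen. C1-O3 forms, closing a ring of four atoms. C6-C1 drops to a single bond, and C9-O3 drops to a single bond. The whole change is written as `C/[CH:1]=[C:6](\C)N[CH:9]=[O:3]>>C[CH:1]1[O:3][CH:9]2N[C:6]21C`, and it gives a bicyclic product in which the two rings share the C6-C9 bond.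

How high is the climb from the open chain to this saddle point, and where does the bicyclic product lie against the reactant? How does each number move when the energy is taken again at another level, on the structures already optimised? A convention comes before any value: unless something else is named, an energy here is an electronic energy at B3LYP-D3(BJ)/def2-SVP in the gas phase, and a barrier is counted from the minimum at the reactant end of the path.

For the climb itself the calculation gives a barrier of 91.9 kcal/mol in electronic energy above the minimum at the reactant end of the path at B3LYP-D3(BJ)/def2-SVP in the gas phase. Across the whole step the same treatment yields a 53.9 kcal/mol reaction energy in electronic energy between the minima at the two ends of the path at B3LYP-D3(BJ)/def2-SVP in the gas phase.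

The next level keeps the basis set. Single points then give a barrier of 92.3 kcal/mol in electronic energy above the minimum at the reactant end of the path at B3LYP/def2-SVP//B3LYP-D3(BJ)/def2-SVP in the gas phase. As for the shift, in electronic energy in the gas phase, the change from B3LYP-D3(BJ)/def2-SVP to B3LYP/def2-SVP//B3LYP-D3(BJ)/def2-SVP moves the barrier, counted from the minimum at the reactant end of the path, by 0.4 kcal/mol, which counts as about the same. Between the two minima there is a 53.9 kcal/mol reaction energy in electronic energy between the minima at the two ends of the path at B3LYP/def2-SVP//B3LYP-D3(BJ)/def2-SVP in the gas phase.

The third level is named differently in both parts. Here the computed climb is a barrier of 87.2 kcal/mol in electronic energy above the minimum at the reactant end of the path at ωB97M-V/def2-TZVP//B3LYP-D3(BJ)/def2-SVP in the gas phase. Between the end points it finds a 45.1 kcal/mol reaction energy in electronic energy between the minima at the two ends of the path at ωB97M-V/def2-TZVP//B3LYP-D3(BJ)/def2-SVP in the gas phase. Against the geometry's own level, in electronic energy in the gas phase, the change from B3LYP-D3(BJ)/def2-SVP to ωB97M-V/def2-TZVP//B3LYP-D3(BJ)/def2-SVP lowers the barrier, counted from the minimum at the reactant end of the path, by 4.7 kcal/mol.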